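`C[Se@:5](=[O:2])[CH2:8][CH2:9]C1CC1`

H9-O2 forms, H9-C9 breaks and C8-Se5 breaks in `C[Se@:5](=[O:2])[CH2:8][CH2:9]C1CC1>>C[Se:5][OH:2].C1CC1[CH:9]=[CH2:8]`. As drawn, from left to right, this step is a selenoxide syn elimination. The reactant is a selenoxide: Se5 carries a methyl group, the oxygen O2 and the methylene carbon C8, and the drawing fixes the configuration at selenium. C8 is bonded to C9, another methylene carbon, which holds H9, one further hydrogen and a cyclopropyl group. H9 passes from C9 to O2, and C9-C8 rises to a double bond. Se5 and O2, doubly bonded in the reactant, are singly bonded in the selenium product, which has a methyl group on Se5 and the former H9 on O2. The other product is vinylcyclopropane, with C9 as the alkene carbon on the ring and C8 as the methylene end. The structures are the gas-phase ones throughout, and a solvent model is laid on them in single-point calculations; a barrier is counted from the reactant at its lowest located minimum; one level serves throughout, B3LYP-D3(BJ)/def2-SVP, and the energies are electronic. The barrier of this step is 19.5 kcal/mol in the gas phase, 21.1 kcal/mol in a conductor-like polarizable continuum model of toluene: the change of medium shifts the barrier by +1.6 kcal/mol. In the class as counted, 134 steps, the shifts centre on a median of +1.1 kcal/mol, with eight of ten inside +0.4 kcal/mol to +1.5 kcal/mol; this step belongs to those counted and lies above that span. With a further step of the class in view, add 1.1 kcal/mol to the value in the gas phase, and the result estimates that step's barrier in the conductor-like model of toluene, in most cases within 0.7 kcal/mol (so far does the span reach from its median); the margin speaks of the shift alone and leaves open whether the continuum model is right; at 0.7 kcal/mol the margin is over half of the median's 1.1 kcal/mol: the rule says which way the barrier shifts rather than how far. With this step's own numbers the rule reads 19.5 kcal/mol plus 1.1 kcal/mol, or 20.6 kcal/mol, beside 21.1 kcal/mol computed in the conductor-like model of toluene; the two lie 0.5 kcal/mol apart, inside the margin; the barrier in the gas phase, left as it is, lies 1.6 kcal/mol from the value computed in the conductor-like model of toluene; a step past the span's end nearer the median may still be inside the margin, which goes by the longer side.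

How often such an estimate holds was counted on some computed cases of the class; for further cases it may hold less often.

This step's gas-phase barrier is better taken from ωB97M-V/def2-TZVP, which on the same geometries gives 27.3 kcal/mol.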